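The reactant end of the path holds two partners with every drawn bond intact, and the reaction as drawn is `COC(=O)C[N+:9](=[CH2:4])[O-:1].CN(C)[CH:5]=[CH2:8]>>COC(=O)C[N:9]1[CH2:4][C@H:5](N(C)C)[CH2:8][O:1]1`. As drawn, from left to right, this step is a 1,3-dipolar cycloaddition of a nitrone to an alkene. In the nitrone, N9 bears a formal positive charge; it is double-bonded to the methylene carbon C4, single-bonded to O1, which bears the formal negative charge, and single-bonded to a methylene group that leads to the methyl ester. In the alkene, C5 bears the dimethylamino group and is double-bonded to the terminal methylene carbon C8. A comparison of the two sides of the drawing shows two bonds forming, C4-C5 and O1-C8. C4-N9 drops to a single bond, and C5-C8 drops to a single bond. The product holds a five-membered ring made of one nitrogen, one oxygen and three carbons. In that ring C5 stands between C4 and C8 and keeps the dimethylamino group, and N9 keeps the side chain with the ester group.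

The drawing leaves three things open: where on the path the transition state lies, how high its barrier stands, and what energy separates the two ends. What follows is electronic energy at B3LYP-D3(BJ)/def2-SVP in the gas phase, with each barrier counted from the complex of the two partners, wherever nothing else is named. This step's numbers are for its exo transition state. The bond orders are of Wiberg's kind, in the IAO basis and the charges are IAO charges. The atoms to keep in view are O1, N9, C4, C5 and C8, and the distances to read are C4-C5 and O1-C8. The point at 1% of the stretch of the path in which the bonds change has an electronic energy at B3LYP-D3(BJ)/def2-SVP in the gas phase of 11.8 kcal/mol above the complex of the two partners, with 2.74 Å for C4-C5 (bond order 0.05), 2.58 Å for O1-C8 (0.05).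

Where does the transition state lie? The transition state is reached at 51% of the stretch of the path in which the bonds change. What separates C4 from C5 and O1 from C8 there? The point at 51% of the stretch of the path in which the bonds change has an electronic energy at B3LYP-D3(BJ)/def2-SVP in the gas phase of 25.0 kcal/mol above the complex of the two partners, with 2.16 Å for C4-C5 (bond order 0.42), 2.06 Å for O1-C8 (0.40). Is this transition state early or late? Early or late is judged here by the bond orders: on average the two forming bonds have come 42% of their way at the transition state (early under 40%, late over 60%), which makes it central; the place on the way, in per cent of the stretch, is a second measure. How high is the barrier? The computed climb comes out as a 25.0 kcal/mol barrier in electronic energy above the complex of the two partners at B3LYP-D3(BJ)/def2-SVP in the gas phase, set beside a 26.7 kcal/mol barrier in electronic energy above the complex of the two partners at ωB97M-V/def2-TZVP//B3LYP-D3(BJ)/def2-SVP in the gas phase. Along the path the bonds change in one stage.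

On the product side of the transition state, what lengths do C4-C5 and O1-C8 reach? The point at 74% of the stretch of the path in which the bonds change has an electronic energy at B3LYP-D3(BJ)/def2-SVP in the gas phase of 16.0 kcal/mol above the complex of the two partners, with 1.89 Å for C4-C5 (bond order 0.74), 1.82 Å for O1-C8 (0.70). From the point at 74% of that stretch the energy has 32.5 kcal/mol yet to fall to the minimum at the product end of the path. In the calculation the step has a reaction energy that comes to -16.5 kcal/mol in electronic energy between the minima at the two ends of the path at B3LYP-D3(BJ)/def2-SVP in the gas phase.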